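`CC[N:1]([SiH3:8])[C:9](C)=[O:6]>>CC/[N:1]=[C:9](\C)[O:6][SiH3:8]`

`C[C:9](=[O:6])[N:1](c1cccc(F)c1)[SiH3:8]>>C/[C:9]([O:6][SiH3:8])=[N:1]\c1cccc(F)c1`

Each of the two reactions drawn here, read from left to right, is a 1,3-shift of a silyl group from nitrogen to oxygen.

One swap separates the two: N1 carries an ethyl group in the ethyl member and a 3-fluorophenyl group in the 3-fluorophenyl member. The rest of the drawing is shared. Each reactant is an acetamide with three groups on its nitrogen N1: the changed group, a silyl group through Si8, and the acetyl group through its carbonyl carbon C9. C9 also holds a methyl group and is double-bonded to the oxygen O6.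

Now the bond changes, the same for both members. Si8-O6 forms and Si8-N1 breaks. N1-C9 rises to a double bond and C9-O6 drops to a single bond.

The changed group stands directly on N1, a reacting atom that gives up Si8, and it is bound there through one of its own carbons. None of its internal bonds forms or breaks. The aromatic group is a six-membered carbon ring. Its fluorine stands further off, meta to the ring carbon that holds the nitrogen.

The products are silyl imidates: N1 is double-bonded to C9, and C9 holds the methyl group and O6, with the silyl group now on O6.

Both levels are asked on one set of geometries, optimised at B3LYP-D3(BJ)/def2-SVP; the numbers compared are electronic energies in the gas phase; gaps of 1.0 kcal/mol or less are left uncalled; both members' barriers are counted from the reactant at its lowest located minimum.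

At M06-2X/def2-TZVP one finds a barrier of 12.6 kcal/mol for the ethyl member and of 11.2 kcal/mol for the 3-fluorophenyl member: the two lie 1.4 kcal/mol apart, and the 3-fluorophenyl member has the lower barrier.

For the ethyl member the barrier at ωB97M-V/def2-TZVP is 11.3 kcal/mol, for the 3-fluorophenyl member it is 10.6 kcal/mol, a gap of 0.7 kcal/mol: too close to call.

Going from M06-2X/def2-TZVP to ωB97M-V/def2-TZVP, the barrier of the ethyl member moves by -1.3 kcal/mol, that of the 3-fluorophenyl member by -0.6 kcal/mol; with its sign, as the 3-fluorophenyl member's barrier less the ethyl member's, the gap reads -1.4 kcal/mol and then -0.7 kcal/mol: a move of 0.7 kcal/mol.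

Over 244 counted pairs, made of 171 reactions of this class, barriers move by 1.3 kcal/mol in the median, gaps by 0.3 kcal/mol, each taken without its sign; in eight of ten pairs the gap moves by 0.7 kcal/mol at most; where the gap is called at M06-2X/def2-TZVP, in 154 pairs, the order holds at ωB97M-V/def2-TZVP in 135, turns in none and is too close to call in 19; this pair is among those counted.

If a further pair of this class is in question, carry the gap over from M06-2X/def2-TZVP to ωB97M-V/def2-TZVP unchanged and allow 0.7 kcal/mol, which covers eight cases of ten; against a gap's 0.3 kcal/mol, a barrier's own median move is 1.3 kcal/mol: twice as much or more; these numbers leave aside how near either level comes to the truth.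

For this pair the gap's move is 0.7 kcal/mol: within the 0.7 kcal/mol of eight in ten; and the order that is called at M06-2X/def2-TZVP cannot be called at ωB97M-V/def2-TZVP.

How often such an estimate holds was counted on some computed cases of the class; for further cases it may hold less often.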